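What can be read off the drawing before any number is trusted? The reaction is `CCC[CH2:6][OH:4].Brc1ccc([N:5]=[CH2:9])cc1>>CCC[CH:6]=[O:4].Brc1ccc([NH:5][CH3:9])cc1`. The alcohol `CCC[CH2:6][OH:4]` is the source of two hydrogens: H6 passes from C6 to C9, and H4 passes from O4 to N5. Two bonds form, H6-C9 and H4-N5, and two break, H6-C6 and O4-H4. The imine `[CH2:9]=[N:5]c1ccc(Br)cc1` carries its 4-bromophenyl group directly on N5, an atom that takes on a new bond. The cyclopropyl member has a cyclopropyl group at that same position, as in `C=NC1CC1`, and nothing else is changed.

Can the structures alone tell what this change does? The forecaster reasoned that negative charge would gather on C9 and N5 at the transition state. It expected the 4-bromophenyl ring to spread that charge and the bromine to make C9 more electrophilic. The cyclopropyl group should offer no such sink and should make C9 a poorer acceptor of H6. The forecaster judged that a less basic N5 and a more conjugated starting imine would work partly the other way. It concluded that the 4-bromophenyl member would have the lower barrier and guessed a figure for the gap.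

The setting, unless another is named: electronic energy, ωB97M-V/def2-TZVP//B3LYP-D3(BJ)/def2-SVP, the gas phase, with a barrier measured from the separated molecules. On the ordering of the two members, the blind forecast that the 4-bromophenyl member would have the lower barrier holds: the barrier in electronic energy above the separated molecules at ωB97M-V/def2-TZVP//B3LYP-D3(BJ)/def2-SVP in the gas phase for the cyclopropyl member, 29.6 kcal/mol, is higher than that for the 4-bromophenyl member, 25.5 kcal/mol. The blind forecast of 2.5 kcal/mol for the gap by which the 4-bromophenyl member would lie below the other, both barriers taken in electronic energy above the separated molecules at ωB97M-V/def2-TZVP//B3LYP-D3(BJ)/def2-SVP in the gas phase, came out 1.6 kcal/mol too small, which counts as a hit.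

What does the swap on N5 do to the barrier, counted from one member to the other? The barrier in electronic energy above the separated molecules at ωB97M-V/def2-TZVP//B3LYP-D3(BJ)/def2-SVP in the gas phase of the 4-bromophenyl member lies 4.1 kcal/mol below that of the cyclopropyl member.

A barrier alone says nothing about the structure at its top, and that has to be examined next. Charges are IAO charges and bond orders are Wiberg bond orders in the IAO basis, at B3LYP-D3(BJ)/def2-SVP. The transition state is central in both members. The group stands on N5. The bond to ask about now is H4-N5. H4-N5 at the transition state of the cyclopropyl member, 1.16 Å, is shorter than that bond at the transition state of the 4-bromophenyl member, 1.20 Å. What of O4-H4, the bond that H4 leaves? O4-H4 at the transition state of the cyclopropyl member, 1.33 Å, is longer than that bond at the transition state of the 4-bromophenyl member, 1.28 Å. And the other hydrogen, H6, two atoms removed from the group? The two members are about the same in the H6-C9 distance, the H6-C6 distance, the charge on H6, the charge on C6, the charge on O4, the charge on H4 and the charge on C9, all at the transition state. Which charge does N5 carry in each member? The calculation has N5 with a charge of -0.27 e at the transition state of the 4-bromophenyl member, against N5 with a charge of -0.29 e at the transition state of the cyclopropyl member.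

How evenly do the four bonds change within each member? At the transition state of the 4-bromophenyl member, O4-H4 and H4-N5 are about equally far along, and at the transition state of the 4-bromophenyl member, H6-C9 is less advanced than H4-N5. Also, at the transition state of the 4-bromophenyl member, H6-C6 and H6-C9 are about equally far along. The other member needs its own check. O4-H4 and H4-N5 are about equally far along at the transition state of the cyclopropyl member, and at the transition state of the cyclopropyl member, H6-C9 is less advanced than H4-N5. Also, H6-C6 and H6-C9 are about equally far along at the transition state of the cyclopropyl member.

Where does the step end? The reaction energy in electronic energy between the separate, relaxed molecules of the two sides at ωB97M-V/def2-TZVP//B3LYP-D3(BJ)/def2-SVP in the gas phase for the 4-bromophenyl member, -12.6 kcal/mol, is lower than that for the cyclopropyl member, -8.4 kcal/mol.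

How far does the effect hang on the method behind the energies? The barrier in electronic energy above the separated molecules at B3LYP-D3(BJ)/def2-SVP in the gas phase for the cyclopropyl member, 19.2 kcal/mol, is higher than that for the 4-bromophenyl member, 14.5 kcal/mol.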